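Look at the groups around the reacting atoms in `CC[CH2:6][C@H:7](CC)[O:4][C:1](SC)=[S:8]>>CC/[CH:6]=[CH:7]/CC.CS[C:1](=[O:4])[SH:8]`. What do you see on the left? C7 carries an ethyl group and O4. Its neighbour C6 carries another ethyl group and H6. O4 is joined to C1, and C1 bears a methylthio group and the double-bonded sulfur S8. What has to change? The H6-S8 bond forms, while the H6-C6 and C7-O4 bonds break. C6-C7 rises to a double bond, O4-C1 rises to a double bond, and C1-S8 drops to a single bond. Count round the reacting atoms and you find S8, H6, C6, C7, O4 and C1, a ring of six atoms at the transition state.

The step drawn here, read from left to right, is a Chugaev elimination.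

How would you estimate the climb from these structures? The forecaster judged H6 to be neither activated by a carbonyl nor shielded. The forecaster reasoned that the large soft sulfur should reach the hydrogen easily. It expected the conversion of thione to carbonyl to be favourable, and it thought the alkyl groups should slightly stabilise the forming alkene. It concluded that the barrier should lie beneath that of an analogous ester pyrolysis. The forecaster reasoned that the new carbon-oxygen pi bond should roughly pay for the bonds lost. It expected the products to end above the reactant in electronic energy, with neither the alkene nor the thiol form greatly stabilised.

So how high is the climb? The level is ωB97M-V/def2-TZVP//B3LYP-D3(BJ)/def2-SVP in the gas phase, the energies are given in electronic energy and a barrier is counted from the reactant at its lowest located minimum, unless something else is named. The calculation gives a 41.1 kcal/mol barrier at ωB97M-V/def2-TZVP//B3LYP-D3(BJ)/def2-SVP in the gas phase, in electronic energy, above the reactant at its lowest located minimum. The blind forecast of 38.0 kcal/mol for the barrier in electronic energy above the reactant at its lowest located minimum at ωB97M-V/def2-TZVP//B3LYP-D3(BJ)/def2-SVP in the gas phase lies 3.1 kcal/mol under the calculated value.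

What about zero-point energy? With it you have a 37.0 kcal/mol barrier at ωB97M-V/def2-TZVP//B3LYP-D3(BJ)/def2-SVP in the gas phase, in electronic energy with zero-point energy, above the reactant at its lowest located minimum. Next comes a 37.1 kcal/mol barrier at ωB97M-V/def2-TZVP//B3LYP-D3(BJ)/def2-SVP in the gas phase, in enthalpy, above the reactant at its lowest located minimum. Move on to free energy and you reach a 36.1 kcal/mol barrier at ωB97M-V/def2-TZVP//B3LYP-D3(BJ)/def2-SVP in the gas phase, in free energy (harmonic, 1 atm), above the reactant at its lowest located minimum. The treatment of low modes after Grimme gives each vibration an entropy between that of a harmonic oscillator and that of a free rotor, the softer the vibration the closer to the rotor, while zero-point energy and enthalpy stay harmonic. That treatment brings a 36.7 kcal/mol barrier at ωB97M-V/def2-TZVP//B3LYP-D3(BJ)/def2-SVP in the gas phase, in free energy (low modes after Grimme, 1 atm), above the reactant at its lowest located minimum. And the standard state? The other choice brings a 36.1 kcal/mol barrier at ωB97M-V/def2-TZVP//B3LYP-D3(BJ)/def2-SVP in the gas phase, in free energy (harmonic, 1 M), above the reactant at its lowest located minimum, and with the low modes treated as just described you have a 36.7 kcal/mol barrier at ωB97M-V/def2-TZVP//B3LYP-D3(BJ)/def2-SVP in the gas phase, in free energy (low modes after Grimme, 1 M), above the reactant at its lowest located minimum.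

Where does the step lead? The calculation finds a reaction energy of 5.6 kcal/mol at ωB97M-V/def2-TZVP//B3LYP-D3(BJ)/def2-SVP in the gas phase, in electronic energy, between the minima at the two ends of the path. The path also has a reaction energy of 5.6 kcal/mol at B3LYP-D3(BJ)/def2-SVP in the gas phase, in electronic energy, between the minima at the two ends of the path. The step ends with a reaction energy of 14.0 kcal/mol at ωB97M-V/def2-TZVP//B3LYP-D3(BJ)/def2-SVP in the gas phase, in electronic energy, between the separate, relaxed molecules of the two sides. The blind forecast of 7.0 kcal/mol for the reaction energy in electronic energy between the separate, relaxed molecules of the two sides at ωB97M-V/def2-TZVP//B3LYP-D3(BJ)/def2-SVP in the gas phase lies 7.0 kcal/mol under the calculated value.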